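Notes to self: how high is the barrier for this step, and how far apart are the two reacting carbons at the saddle point?

The step as drawn: `FC(c1nn(cc1-c1c(C)cc(nn1)CNC(=O)N(c1[c:8]c(nc(c1C#N)OCC)C)C[CH:7]=[CH2:2])C)(F)F>>C(=O)(NCc1nnc(c(c1)C)-c1cn(C)nc1C(F)(F)F)N1C[C@@H:7]([CH2:2])[c:8]2c1c(C#N)c(OCC)nc2C`

The change drawn is an attack of an aryl radical on an allyl group that closes a five-membered ring.

Read the left side carefully. C8 is a carbon of the pyridine ring, drawn with an open valence and no hydrogen. One neighbour of C8 is the ring carbon bearing the methyl group; the other is the ring carbon bearing the urea nitrogen. That nitrogen also carries the allyl group, whose inner alkene carbon is C7 and whose terminal methylene carbon is C2. Next to the nitrogen-bearing ring carbon stands the carbon with the cyano group, and next to that the carbon with the ethoxy group. The other urea nitrogen carries a methylene group linked to a pyridazine ring.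

Now the bonds. C7-C8 forms. C2-C7 turns into a single bond. On the right, the open valence is drawn on C2.

How long is the forming bond at the transition state, and how much has the alkene bond stretched there? The transition state has a C7-C8 distance of 2.31 Å at the saddle, and the product has a C7-C8 distance of 1.52 Å at the path's end. For the alkene bond, the three pictures line up as C2-C7 measuring 1.33 Å at the reactant end, C2-C7 measuring 1.35 Å at the transition state and C2-C7 measuring 1.48 Å at the product end of the path.

Now the energies: counting starts at the path's first minimum, in gas-phase free energy (low modes treated after Grimme, 298 K, 1 atm). Both geometries and energies were produced by a neural network potential named OrbMol v2.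

How high is the barrier? The computation shows a 1.8 kcal/mol barrier. A single starting conformer stands behind the barrier.

And where does the product lie? This step comes out with a reaction energy of -35.1 kcal/mol, from the first minimum to the last. The potential imitates ωB97M-V/def2-TZVPD.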